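`C[C:2](C)=[N+:5]=[N-:6].C/[CH:3]=[CH:9]/C>>C[C:2]1(C)[N:5]=[N:6][C@H:9](C)[C@H:3]1C`

`C[C:2](C)=[N+:5]=[N-:6].C/[CH:9]=[CH:3]/C=O>>C[C:2]1(C)[N:5]=[N:6][C@@H:9](C)[C@@H:3]1C=O`

Read from left to right, both reactions drawn here are of one class: each is a 1,3-dipolar cycloaddition of a diazo compound to an alkene.

One group separates the two structures: on C3 the methyl member carries a methyl group and the formyl member a formyl group. The remainder of the two drawings is common to both. One partner in each is the same diazo compound, in which C2 bears two methyl groups and begins the chain C2, N5, N6, with a formal positive charge on N5 and a formal negative charge on N6. The other partner is an alkene with the double bond C3-C9, drawn trans, and C9 bears a methyl group in both members. Two bonds form, C2-C3 and N6-C9, and no bond is drawn as breaking. C2-N5 drops to a single bond, and C3-C9 drops to a single bond. The changed group stands directly on a reacting atom: C3 gains the new bond to C2 and keeps its methyl or formyl group. The carbon and oxygen of the formyl group form no new bond. Each product is a five-membered ring of C2, N5, N6, C9 and C3, with a double bond between N5 and N6. C2 keeps both methyl groups, and C9 keeps its methyl group.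

The two barriers have the same kind of zero: the separated molecules; two barriers that lie 1.0 kcal/mol or less apart count as too close to call; no structure is optimised anew in the solvent model: the geometries are the gas-phase ones; the kind of energy and the level stay the same throughout: electronic energy, at B3LYP-D3(BJ)/def2-SVP. In the gas phase the barrier is 12.2 kcal/mol for the methyl member and 5.3 kcal/mol for the formyl member; the formyl member's is the lower by 6.9 kcal/mol. The methyl member comes to a barrier of 12.7 kcal/mol in a conductor-like polarizable continuum model of toluene, the formyl member to one of 5.8 kcal/mol; the gap is 6.9 kcal/mol, and the lower barrier is the formyl member's. The barriers move by +0.5 kcal/mol for the methyl member and by +0.5 kcal/mol for the formyl member between the gas phase and the conductor-like model of toluene; the gap, the formyl member's barrier less the methyl member's, stays at -6.9 kcal/mol: unchanged to the tenth. With 123 pairs of 142 reactions of this class counted, a gap moves by 0.3 kcal/mol in the median where a barrier moves by 0.5 kcal/mol (sizes alone), and by 0.6 kcal/mol or less in eight pairs of ten; the order that is called in the gas phase, in 102 pairs, stands in the conductor-like model of toluene in 101, is turned round in none and is too close to call in 1; this pair is among those counted. Turning to a further pair of the class, take the gap in the gas phase as the estimate of the gap in the conductor-like model of toluene, usually to within 0.6 kcal/mol; against a gap's 0.3 kcal/mol, a barrier's own median move is 0.5 kcal/mol: more, but not twice as much; these numbers leave aside how near the continuum model comes to the truth. Here the gap moves by 0.0 kcal/mol, which is within the allowance of 0.6 kcal/mol; the order of the two holds, with the formyl member the lower in the gas phase as in the conductor-like model of toluene.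

How often such an estimate holds was counted on some computed cases of the class; for further cases it may hold less often.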